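`OC/[CH:2]=[NH+:8]\[CH2-:6].C=[CH:7]N`

Two groups sit next to the reacting atoms as drawn, a hydroxymethyl group on C2 and an amino group on C7: `OC/[CH:2]=[NH+:8]\[CH2-:6].C=[CH:7]N>>C=[C:7](N)[CH2:6][NH:8][CH2:2]CO`. In this step a carbon-carbon bond forms, a carbon-hydrogen bond forms, a carbon-hydrogen bond breaks and a carbon-nitrogen double bond becomes a single bond; the steps of its class, steps that start from two molecules, taken from a public data set and computed anew, all share this pattern of bonds between the same elements. For the class it counts which bonds change and which of them share an atom, nothing else in the molecules; no member has more than 10 non-hydrogen atoms. One molecule has a chain of three atoms with nitrogen at its centre: C2 carries one hydrogen and the hydroxymethyl group and is double-bonded to N8, N8 carries one hydrogen and a formal positive charge, and C6 is a methylene end with a formal negative charge. In the other molecule, C7 carries the amino group and H7 and is double-bonded to a terminal methylene. Two bonds form and one breaks: C6-C7 forms, C2-H7 forms and C7-H7 breaks, with H7 passing from C7 to C2. C2-N8 drops to a single bond. At the saddle point, the reacting atoms C2, N8, C6, C7 and H7 form a ring of five atoms. The product is a neutral open chain: C7 now bears C6 beside its amino group and its double bond to the methylene end, C6 links C7 to N8, N8 is an amine nitrogen with one hydrogen, and C2 is a methylene bearing N8 and the hydroxymethyl group. Barriers from the separated molecules, in electronic energy, in the gas phase, on geometries optimised at B3LYP-D3(BJ)/def2-SVP. 27.7 kcal/mol at M06-2X/def2-TZVP, 26.7 kcal/mol at ωB97M-V/def2-TZVP: this step's barrier moves by -1.0 kcal/mol between the two. The class's own record, 78 steps computed alike: a median move of -1.2 kcal/mol, eight of ten from -1.8 kcal/mol to -0.5 kcal/mol: this step lies inside that span. The barrier at ωB97M-V/def2-TZVP of a next step computed alike is estimated by its barrier at M06-2X/def2-TZVP with the class's median added, give or take 0.7 kcal/mol: the sum lay that near in eight of ten or more of the steps counted. On this step itself the barrier at M06-2X/def2-TZVP lies 1.0 kcal/mol from the one at ωB97M-V/def2-TZVP; the median added brings it to 26.5 kcal/mol, 0.2 kcal/mol away: within the allowance. This step belongs to the 78 steps counted.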